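The bonds that have to be made and broken, named by their atom labels, can be read from the drawn reaction: `Clc1ccc(-c2cccc([C:5]3=[CH:9][C:4](=[O:7])[C:3](=[O:1])[O:6]3)c2)cc1>>Clc1ccc(-c2cccc([C:5]([CH:9]=[C:4]=[O:7])=[O:6])c2)cc1.[C-:3]#[O+:1]`. As drawn, from left to right, this step is a loss of carbon monoxide from a furan-2,3-dione to an alpha-oxoketene. Two bonds break, O6-C3 and C3-C4, and both belong to the same carbon, C3. No bond forms between atoms that are apart in the reactant; each remaining change is one of order between atoms already joined.

The reactant holds a five-membered ring of C5, C9, C4, C3 and O6. C3 carries O1 by a double bond and is joined to the ring oxygen O6 on one side and to C4 on the other. C4 is a ketone carbon, with O7 doubly bonded to it. C9 bears the one hydrogen of the ring and is doubly bonded to C5. C5 is bonded to O6 and carries the ring's one substituent: a benzene ring, joined at its meta position to a second benzene ring that has chlorine para to the link between the two.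

C3 departs with O1 as carbon monoxide. C3-O1 rises to a triple bond, drawn with a formal negative charge on C3 and a formal positive charge on O1. The other product is an open chain. O6-C5 rises to a double bond, and C5 is now a ketone carbon bearing the aryl group and C9. C9-C5 drops to a single bond, and C4-C9 rises to a double bond. C9 keeps its hydrogen, and C4 now has two neighbours, C9 and O7, with O7 drawn doubly bonded to C4 on both sides of the arrow.

Counted from the reactant at its lowest located minimum; in this class one molecule passes through the saddle point; all at B3LYP-D3(BJ)/def2-SVP in the gas phase, the geometries and harmonic frequencies too. The energy that vibrations keep at absolute zero, the zero-point energy, differs between starting point and saddle point: that difference is added. The barrier goes from 28.5 kcal/mol in electronic energy to 25.7 kcal/mol with zero-point energy: by -2.8 kcal/mol. Four in five of 313 counted reactions of the class show a correction from -3.0 kcal/mol to -2.5 kcal/mol, median -2.8 kcal/mol. For a further reaction of the class: its electronic barrier less 2.8 kcal/mol, margin 0.3 kcal/mol: enough in at least four of five counted reactions. 28.5 kcal/mol less 2.8 kcal/mol leaves 25.7 kcal/mol; computed: 25.7 kcal/mol; the gap, 0.0 kcal/mol, lies inside the margin.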